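`C[SiH:6](C)[CH2:5]/[CH:2]=[CH:7]/c1ccc([N+](=O)[O-])cc1`

What happens to the bonds in this silicon compound, and how far can I lean on one computed barrier for it? Start with the groups at the reacting atoms. Silicon Si6 carries two methyl groups and one hydrogen, and its fourth bond goes to the methylene carbon C5. Next to C5 stands C2, which bears one hydrogen and is joined by a double bond to C7. C7 bears one hydrogen and a benzene ring, and that ring has a nitro group para to C7. The whole step, as drawn, is `C[SiH:6](C)[CH2:5]/[CH:2]=[CH:7]/c1ccc([N+](=O)[O-])cc1>>C[SiH:6](C)[C@@H:7](c1ccc([N+](=O)[O-])cc1)[CH:2]=[CH2:5]`. As drawn, from left to right, this step is a 1,3-silyl shift of an allylsilane.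

Take the reactant slowly. Its chain runs Si6, C5, C2, C7, and the double bond is drawn trans, with C5 and the benzene ring on opposite sides of C2-C7. The nitro group is drawn with a positive nitrogen and a negative oxygen, and the molecule as a whole is neutral. No atom enters or leaves, so reactant and product are isomers.

Now read the two sides label by label. The silicon leaves C5 and arrives on C7, the other end of the three-carbon unit. The Si6-C5 bond breaks and the Si6-C7 bond forms. C5-C2 rises to a double bond, and C2-C7 drops to a single bond. The methyl groups, the hydrogen on silicon and the benzene ring with its nitro group keep all their bonds.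

The product has a terminal vinyl group made of C2 and C5, with C5 as its methylene end. C7 now bears silicon, hydrogen, the benzene ring and C2: four different groups, at a stereocentre drawn with one defined configuration.

Both barriers are electronic energies in the gas phase, counted from the reactant at its lowest located minimum, on geometries from B3LYP-D3(BJ)/def2-SVP. At M06-2X/def2-TZVP this step's barrier is 44.1 kcal/mol, at ωB97M-V/def2-TZVP 46.3 kcal/mol: a move by +2.2 kcal/mol. Its class, 138 steps computed alike, has a median of +1.5 kcal/mol for that change, with eight of ten from +1.1 kcal/mol to +2.0 kcal/mol: this step lies over the upper end of that span. For a next step of this class computed alike: add the class's median to the barrier at M06-2X/def2-TZVP and allow for 0.5 kcal/mol: in eight of ten or more of these steps the sum lay that near the barrier at ωB97M-V/def2-TZVP. For this step the sum is 45.6 kcal/mol and the barrier at ωB97M-V/def2-TZVP 46.3 kcal/mol: 0.7 kcal/mol apart, outside the allowance; taken as it is, the barrier at M06-2X/def2-TZVP misses that at ωB97M-V/def2-TZVP by 2.2 kcal/mol; this step is one of the 138 steps counted.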